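What do the drawings alone tell? In `C[C:1](C)([N:5]=O)[C:7](C)(O)[CH3:2]` the nitroso nitrogen N5 sits on C1, which also carries two methyl groups. The neighbour C7 carries a hydroxyl group, the methyl carbon C2 and one further methyl group. The whole step reads `C[C:1](C)([N:5]=O)[C:7](C)(O)[CH3:2]>>C[C:1](C)=[C:7](C)O.O=[N:5][CH3:2]`. C2-N5 forms, C7-C2 breaks and C1-N5 breaks, and the reacting atoms make a ring of four atoms at the transition state. The second member, `C[C:1](C)([N:5]=O)[CH:7](O)[CH3:2]`, has a hydrogen on C7 where its sibling has that further methyl group. The varied group therefore stands directly on an atom that gives up a bond.

What would one say before any number is known? The forecaster reasoned that C7 would become electron-deficient as C2 departs toward the nitrogen, and that an extra alkyl group there should feed density into it. It reasoned that the emerging double bond would carry one substituent beyond that of the hydrogen case, and that part of this stabilisation should already be felt at the transition state. It also expected the fragmentation to give relief to a packed reactant in the methyl case. The forecaster expected the methyl member to react over the lower barrier by a clear margin.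

A convention is needed before any energy: barriers are counted from the minimum at the reactant end of the path; unless something else is named they are given in electronic energy, in the gas phase, at ωB97M-V/def2-TZVP//B3LYP-D3(BJ)/def2-SVP. On the ordering, the blind forecast that the methyl member would have the lower barrier holds: the barrier in electronic energy above the minimum at the reactant end of the path at ωB97M-V/def2-TZVP//B3LYP-D3(BJ)/def2-SVP in the gas phase for the hydrogen member, 69.4 kcal/mol, is higher than that for the methyl member, 66.7 kcal/mol. How wide is the gap? In the calculation, the barrier in electronic energy above the minimum at the reactant end of the path at ωB97M-V/def2-TZVP//B3LYP-D3(BJ)/def2-SVP in the gas phase of the methyl member lies 2.7 kcal/mol below that of the hydrogen member. The blind forecast of 3.0 kcal/mol for the gap by which the methyl member would lie below the other, both barriers taken in electronic energy above the minimum at the reactant end of the path at ωB97M-V/def2-TZVP//B3LYP-D3(BJ)/def2-SVP in the gas phase, came out 0.3 kcal/mol too large, which counts as a hit.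

What has to be known about the two transition states? For bond orders and charges, bond orders are Wiberg bond orders in the IAO basis and charges are IAO charges, at B3LYP-D3(BJ)/def2-SVP. The varied group stands on C7, and the bond to ask about is C7-C2: at the transition state of the methyl member, C7-C2 is further along than C1-N5, and C7-C2 is further along than C1-N5 at the transition state of the hydrogen member. Then the new bond to nitrogen: at the transition state of the methyl member, C1-N5 is less advanced than C2-N5, and C2-N5 is further along than C1-N5 at the transition state of the hydrogen member. As for the place along the path, the transition state is central in both members. Which quantities stay put between the members? The computed answer is that the two members are about the same in the mean share of their change in bond order that the three forming and breaking bonds have made, the charge on C2, the charge on C1, the charge on N5 and the synchronicity, all at the transition state. On the substituted carbon itself, the charge on C7 at the transition state of the methyl member, 0.25 e, is more positive than that at the transition state of the hydrogen member, 0.11 e. Where does each step end? At the far minima, the reaction energy in electronic energy between the minima at the two ends of the path at ωB97M-V/def2-TZVP//B3LYP-D3(BJ)/def2-SVP in the gas phase for the hydrogen member, 20.4 kcal/mol, and that for the methyl member, 19.8 kcal/mol, are about the same.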